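On the left of `C[CH:7]([C:2](N)=O)[CH2:4][O:6]O>>C[CH:7]([O:6]O)[CH2:4][C:2](N)=O`, C7 bears a methyl group, a hydrogen and the amide carbon C2, and its neighbour C4 is a methylene carbon bearing O6 of the hydroperoxy group. On the right the two groups have traded carbons: O6 sits on C7, and C2 sits on C4. The methyl group stays on C7, and the amide group stays whole on C2. C7-C2 breaks and C4-O6 breaks, while C4-C2 forms and C7-O6 forms. No bond to hydrogen changes. The reacting atoms C2, C4, C7 and O6 make a ring of four atoms at the transition state.

The forecaster reasoned that both migrating groups would have to sit bridged over the backbone at once. It expected the barrier to come from that bridging, and it judged that neither group would ease the shift as a cation-stabilising migrator. The barrier should resemble that of a concerted sigma-bond metathesis on a saturated skeleton.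

The forecaster argued that the carbon-oxygen bond to a peroxidic oxygen would be weak. It reasoned that the methyl group on C7 would favour the migration of O6 toward that carbon. C4-O6 should therefore change before C7-O6 along the path.

The forecaster judged reactant and product to be close in energy, so the transition state should be neither early nor late. It expected a single smooth rise and fall, and it pictured no shoulder and no hidden intermediate. The path should run in one stage.

Two conventions come first. Energies are given in electronic energy at B3LYP-D3(BJ)/def2-SVP in the gas phase, unless something else is named, and a barrier is counted from the minimum at the reactant end of the path. Bond orders are Wiberg bond orders in the IAO basis.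

Now follow the two bonds that must break, C4-O6 and C7-C2, and the two that must form, C4-C2 and C7-O6. 1% into the stretch of the path in which the bonds change, the electronic energy at B3LYP-D3(BJ)/def2-SVP in the gas phase stands at 24.2 kcal/mol above the minimum at the reactant end of the path; C4-C2 is 2.41 Å long (bond order 0.02), C7-O6 is 2.46 Å long (0.02), C7-C2 is 1.78 Å long (0.82), C4-O6 is 1.56 Å long (0.88).

Where does the transition state lie? The transition state lies at 46% of the stretch of the path in which the bonds change. On its character, the blind forecast that the transition state would be central holds: judged by how far the bond changes have come at the transition state, 51% on average (under 40% early, over 60% late), the transition state is central; the per cent of the stretch says where it lies on the way, which is another measure.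

How high is that saddle point? The calculation gives a barrier of 98.5 kcal/mol in electronic energy above the minimum at the reactant end of the path at ωB97M-V/def2-TZVP//B3LYP-D3(BJ)/def2-SVP in the gas phase. Beside it stands a barrier of 93.5 kcal/mol in electronic energy above the minimum at the reactant end of the path at B3LYP-D3(BJ)/def2-SVP in the gas phase. The blind forecast of 60.0 kcal/mol for the barrier in electronic energy above the minimum at the reactant end of the path at B3LYP-D3(BJ)/def2-SVP in the gas phase came out 33.5 kcal/mol too low.

Do the bonds on O6 change together or one after the other? The blind forecast that C4-O6 would change before C7-O6 along the path holds: along the path C7-O6 lags behind C4-O6. Along the path C7-C2 changes before C7-O6. For C4-O6 and C7-C2, C4-O6 is half changed at 36% of the stretch of the path in which the bonds change, and C7-C2 is half changed at 35% of that stretch. For C4-C2 and C7-O6, C4-C2 is half changed at 50% of that stretch, and C7-O6 is half changed at 62% of that stretch.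

The next point to look at carries C4-C2 and C7-O6 as the new bonds. 49% into the stretch of the path in which the bonds change, the electronic energy at B3LYP-D3(BJ)/def2-SVP in the gas phase stands at 92.6 kcal/mol above the minimum at the reactant end of the path; C4-C2 is 1.97 Å long (bond order 0.46), C7-O6 is 2.28 Å long (0.30), C7-C2 is 2.19 Å long (0.21), C4-O6 is 2.08 Å long (0.21). The point at 49% of that stretch is not the path's end: its energy stands 96.7 kcal/mol above the minimum at the product end of the path. Last comes a reaction energy in electronic energy between the minima at the two ends of the path at B3LYP-D3(BJ)/def2-SVP in the gas phase that comes to -4.1 kcal/mol.

In how many stages does the path run? The blind forecast that the path would run in one stage holds: the path runs in one stage.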